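Let us start at the board with what is drawn, and keep the labels on so that we can follow each atom from one path to the other. Here is the azide, `C=CC[N:9]=[N+:6]=[N-:8]`, and here is the alkyne, `FC[C:3]#[CH:4]`. The azide is a chain of three nitrogens. N9 carries the allyl group through its methylene carbon, N6 stands in the middle with the formal positive charge, and N8 is the bare end of the chain with the formal negative charge. The alkyne has two carbons joined by a triple bond. C3 carries the fluoromethyl group, and C4 carries a hydrogen.

Each end of the chain can meet either end of the triple bond, so there are two ways to pair them, and we draw both. One pairing is `C=CC[N:9]=[N+:6]=[N-:8].FC[C:3]#[CH:4]>>C=CC[n:9]1[n:6][n:8][cH:4][c:3]1CF`. Here the substituted carbon goes to the substituted nitrogen: N9-C3 forms, N8-C4 forms, and the product is `C=CC[n:9]1[n:6][n:8][cH:4][c:3]1CF`. The fluoromethyl group and the allyl group end up on neighbouring ring atoms, C3 and N9. The other pairing is `C=CC[N:9]=[N+:6]=[N-:8].FC[C:3]#[CH:4]>>C=CC[n:9]1[n:6][n:8][c:3](CF)[cH:4]1`. Here the substituted carbon goes to the terminal nitrogen: N9-C4 forms, N8-C3 forms, and the product is `C=CC[n:9]1[cH:4][c:3](CF)[n:8][n:6]1`. In this drawing C4 stands between the two atoms that carry the groups. Either product has a ring of five atoms, made of the three nitrogens and the two alkyne carbons.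

What would someone expect from the drawing alone? The forecaster reasoned that N9 and C4 would carry the larger coefficients in the frontier orbitals that pair up. It reasoned that joining N9 to C4 would give the better bonding interaction. The forecaster reasoned that the fluoromethyl group and the allyl group would be forced together on the path joining C3 to N9. The forecaster expected that the path joining N9 to C4 would have the lower barrier.

Now the barriers. Unless something else is named, barriers are counted from the separated molecules and given in electronic energy, in the gas phase, at ωB97M-V/def2-TZVP//B3LYP-D3(BJ)/def2-SVP. The blind forecast that the substituted carbon at terminal nitrogen path would have the lower barrier does not hold: the barrier in electronic energy above the separated molecules at ωB97M-V/def2-TZVP//B3LYP-D3(BJ)/def2-SVP in the gas phase on the substituted carbon at terminal nitrogen path, 17.0 kcal/mol, and that on the substituted carbon at substituted nitrogen path, 17.2 kcal/mol, are about the same.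

Set side by side on the board, the barrier in electronic energy above the separated molecules at ωB97M-V/def2-TZVP//B3LYP-D3(BJ)/def2-SVP in the gas phase of the substituted carbon at substituted nitrogen path and that of the substituted carbon at terminal nitrogen path lie 0.2 kcal/mol apart, which counts as about the same. The substituted carbon at terminal nitrogen path and the substituted carbon at substituted nitrogen path lie too close to name a winner.

Next we turn to the saddle points themselves, with a word on what we count there: the bond orders are of Wiberg's kind, in the IAO basis, at B3LYP-D3(BJ)/def2-SVP. We take the pairing with the substituted carbon at the substituted nitrogen and go bond by bond. There, N9-C3 has made 20% of its change in bond order at the transition state of the substituted carbon at substituted nitrogen path, and N8-C4 has made 24% of its change in bond order. At the transition state of the substituted carbon at substituted nitrogen path, N8-C4 and N9-C3 are about equally far along.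

We cross to the other drawing, with the substituted carbon at the terminal nitrogen. Here, N9-C4 has made 23% of its change in bond order at the transition state of the substituted carbon at terminal nitrogen path, and N8-C3 has made 20% of its change in bond order. N9-C4 and N8-C3 are about equally far along at the transition state of the substituted carbon at terminal nitrogen path.

Where along the way do the two saddle points stand? The transition state is early in both paths. Laying them next to each other, we note that the two paths are about the same in the mean share of their change in bond order that the two forming bonds have made and the synchronicity, all at the transition state.

Now we go on to the two products we drew at the start. The reaction energy in electronic energy between the separate, relaxed molecules of the two sides at ωB97M-V/def2-TZVP//B3LYP-D3(BJ)/def2-SVP in the gas phase on the substituted carbon at terminal nitrogen path, -77.1 kcal/mol, and that on the substituted carbon at substituted nitrogen path, -77.3 kcal/mol, are about the same.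

One more question stays on the board: how far do the barriers hang on the method? The barrier in electronic energy above the separated molecules at B3LYP-D3(BJ)/def2-SVP in the gas phase on the substituted carbon at terminal nitrogen path, 11.1 kcal/mol, and that on the substituted carbon at substituted nitrogen path, 11.1 kcal/mol, are about the same.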